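What changes in the step `COC(OC)[C:1](/[CH:4]=[N:2]/C)=[CH:9]/[O:6][C:8](C)=O>>COC(OC)/[C:1](=[CH:4]/[N:2](C)[C:8](C)=O)[CH:9]=[O:6]`, and how high is its barrier? N2-C8 forms and O6-C8 breaks. As drawn, from left to right, this step is a 1,5-shift of an acyl group from oxygen to nitrogen.

The reactant is an open chain. Its centre is C1, a carbon with three carbon neighbours: the acetal carbon of a dimethoxymethyl group, C4 and C9. C1 is joined by a double bond to C9 and by a single bond to C4. C4 bears one hydrogen and is doubly bonded to N2, so this end of the molecule is an imine; N2 carries a methyl group as its one substituent. C9 bears one hydrogen and is singly bonded to O6, and O6 is joined to C8, the carbonyl carbon of an acetyl group, so this end is an enol acetate. C8 also bears a methyl group and a carbonyl oxygen, and both stay on it in the product. Neither side of the reaction carries a formal charge.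

Read along the chain, the atoms run N2, C4, C1, C9, O6, with double and single bonds in turn: N2-C4 double, C4-C1 single, C1-C9 double, C9-O6 single. N2 and O6 are the two ends of this chain, and C8 is bonded at the O6 end alone. In the same step, C4-C1 rises to a double bond and C9-O6 rises to a double bond; N2-C4 drops to a single bond and C1-C9 drops to a single bond.

In the product, N2 bears the acetyl group beside its methyl group and C4, so it is an amide nitrogen; C9 and O6 now make up an aldehyde group on C1, and C1 still bears the dimethoxymethyl group.

Both barriers are electronic energies in the gas phase, counted from the reactant at its lowest located minimum, on geometries from B3LYP-D3(BJ)/def2-SVP. 9.6 kcal/mol at B3LYP-D3(BJ)/def2-SVP, 12.5 kcal/mol at ωB97M-V/def2-TZVP: this step's barrier moves by +2.9 kcal/mol between the two. Among the 96 steps of its class computed alike the median move is +2.3 kcal/mol; between +1.2 kcal/mol and +3.1 kcal/mol lie eight of ten: this step lies inside that span. Add the class's median to a barrier at B3LYP-D3(BJ)/def2-SVP: in eight of ten or more of these steps the sum lay within 1.1 kcal/mol of the barrier at ωB97M-V/def2-TZVP; on a next step of the class allow for as much. For this step too the sum came within the allowance: 11.9 kcal/mol, 0.6 kcal/mol from its barrier at ωB97M-V/def2-TZVP; without the median added the miss is 2.9 kcal/mol; this step is one of the 96 steps counted.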